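How high is the barrier for `C[CH:2]([NH:1]O)[C:7](N)(N)[NH2:3]>>N[C:7](N)=[NH:3].C/[CH:2]=[N:1]\O.[H][H]`, and what does its transition state look like?

Start with what the forecaster could see, and what it could not. It had the structures, the bonds that change, the level of theory, the medium and the question; it saw no number of the calculation. So read the structures first, with the same eyes. C2 carries a methyl group, one hydrogen and N1, and N1 carries a hydroxyl group and H1. C2 is joined to C7, and C7 carries two amino groups and N3, which bears H3 and one further hydrogen. In this step N1-H1, N3-H3 and C7-C2 break, H1-H3 forms, C2-N1 rises to a double bond and C7-N3 rises to a double bond. The six atoms H1, N1, C2, C7, N3 and H3 make up the ring of the transition state. The C7 side leaves as `N=C(N)N`, the C2 side as `C/C=N\O`, and the two hydrogens as `[H][H]`.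

The forecaster reasoned that N1-H1, N3-H3 and C7-C2 must be substantially broken before H1-H3 and the two double bonds pay anything back. The forecaster judged the bringing together of the two hydrogens to be demanding. The forecaster argued that the three-nitrogen framework forming at C7 should take a little off the cost. The forecaster reasoned from these items to a single figure for the barrier. The forecaster also reasoned that bond breaking would outweigh the payback, so the transition state should look like the products. H1-H3 should already be close to a stretched hydrogen molecule, and N1-H1 should be well extended. That would make the transition state late.

Now to the calculation. What follows is electronic energy at ωB97M-V/def2-TZVP on geometries from B3LYP-D3(BJ)/def2-SVP in the gas phase wherever nothing else is named, with each barrier counted from the minimum at the reactant end of the path. Take the height of the climb at the start. The barrier in electronic energy above the minimum at the reactant end of the path in the gas phase, always with the saddle point and the minima on both sides as optimised at B3LYP-D3(BJ)/def2-SVP, comes to 77.2 kcal/mol at B3LYP-D3(BJ)/def2-SVP, 89.2 kcal/mol at M06-2X/def2-TZVP and 91.0 kcal/mol at ωB97M-V/def2-TZVP. The blind forecast of 58.0 kcal/mol for the barrier in electronic energy above the minimum at the reactant end of the path at ωB97M-V/def2-TZVP//B3LYP-D3(BJ)/def2-SVP in the gas phase was 33.0 kcal/mol too low. For the whole step the calculation has a reaction energy of 17.8 kcal/mol in electronic energy between the minima at the two ends of the path at ωB97M-V/def2-TZVP//B3LYP-D3(BJ)/def2-SVP in the gas phase.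

Next, the saddle point itself. The path runs in one stage, and the optimised structure carries a single imaginary frequency of 1639i cm-1. Of the stretching of the four forming and breaking bonds in the imaginary mode, H1-H3 makes up 44%. Of the stretching of the four forming and breaking bonds in the imaginary mode, C7-C2 makes up 1%.

What about the distances? The new bond between the two hydrogens has an H1-H3 distance of 0.99 Å at the transition state, on the way to an H1-H3 distance of 0.77 Å at the product end of the path. The blind forecast of 0.93 Å for H1-H3 at the transition state was 0.06 Å too short, which counts as a hit. The bond that gives up H1 starts with an N1-H1 distance of 1.02 Å at the reactant end of the path and reaches an N1-H1 distance of 1.44 Å at the transition state. The forecast of 1.40 Å for N1-H1 was 0.04 Å too short, which counts as a hit. For the carbon-carbon bond the calculation has a C7-C2 distance of 1.57 Å at the reactant end of the path and a C7-C2 distance of 2.34 Å at the transition state. The remaining bond to hydrogen goes from an N3-H3 distance of 1.02 Å at the reactant end of the path to an N3-H3 distance of 1.30 Å at the transition state.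

Bond orders and charges come next, and charges are IAO charges and bond orders are Wiberg bond orders in the IAO basis, at B3LYP-D3(BJ)/def2-SVP. Among the bonds that break, the bond order of N1-H1 at the transition state, 0.39, is larger than that of C7-C2, 0.29, and the bond order of C7-C2 at the transition state, 0.29, is smaller than that of N3-H3, 0.47. The bond between the hydrogens shows a bond order of 0.40 for H1-H3 at the transition state. The two carbon-nitrogen bonds stand at a bond order of 1.46 for C2-N1 and a bond order of 1.38 for C7-N3. On the hydrogens, the calculation places H1 with a charge of 0.23 e at the reactant end of the path beside H1 with a charge of 0.01 e at the transition state. Its partner shows H3 with a charge of 0.21 e at the reactant end of the path and H3 with a charge of 0.09 e at the transition state.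

How far has each bond come? H1-H3 has covered 41% of the way to its product bond order, and C7-C2 has covered 68% of the way to its product bond order. N1-H1 has covered 57% of the way to its product bond order, and N3-H3 has covered 51% of the way to its product bond order. The four forming and breaking bonds have made 54% of their change in bond order on average. The blind forecast that the transition state would be late does not hold: this is a central transition state.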